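Read as drawn, the first reactant `C=CC[N+:4](=[CH2:7])[O-:5]` carries a formally positive nitrogen N4, doubly bonded to the unsubstituted methylene carbon C7 and singly bonded to the formally negative oxygen O5; the remaining substituent on N4 is an allyl group, whose own double bond takes no part in the step. The second reactant `CC(=O)N[CH:8]=[CH2:2]` is an alkene in which C8 bears the nitrogen of an acetamide group, while C2 is a bare methylene end. In the product `C=CC[N:4]1[CH2:7][CH2:2][C@H:8](NC(C)=O)[O:5]1` the atoms N4, C7, C2, C8 and O5 make up a saturated five-membered ring, with the acetamide nitrogen and O5 both attached to C8.

Two bonds therefore form. C7-C2 is a new bond between the two methylene carbons, and O5-C8 is a new bond between the oxygen and the substituted alkene carbon. C7-N4 drops to a single bond, and C2-C8 drops to a single bond as well. At the saddle point the reacting atoms form a ring of five atoms, and the arrangement located is the endo one. All stationary points, the saddle point and the minima on both sides of it, were optimised at B3LYP-D3(BJ)/def2-SVP in the gas phase; every other level considered is a single point on those structures.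

What remains open is a matter of numbers. How high is the barrier of this cycloaddition at the level of the geometries, and what does each of the other levels make of the same saddle point? As a convention for what comes next, energies are given in electronic energy at B3LYP-D3(BJ)/def2-SVP in the gas phase, unless something else is named, and a barrier is counted from the separated molecules. For the addition of the two molecules, keeping the structures of the saddle point and of the minima on both sides as B3LYP-D3(BJ)/def2-SVP gave them, the barrier in electronic energy above the separated molecules in the gas phase is 4.8 kcal/mol at B3LYP-D3(BJ)/def2-SVP, 7.9 kcal/mol at M06-2X/6-31G(d), 12.9 kcal/mol at M06-2X/def2-TZVP and 8.5 kcal/mol at PBE0-D3(BJ)/def2-TZVP.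

The reaction energies deserve a separate look, taken in the same order of levels. How much energy separates the ring product from the two reactants? The geometry's own level yields a -32.2 kcal/mol reaction energy in electronic energy between the separate, relaxed molecules of the two sides at B3LYP-D3(BJ)/def2-SVP in the gas phase. The next level in the series returns a -42.3 kcal/mol reaction energy in electronic energy between the separate, relaxed molecules of the two sides at M06-2X/6-31G(d)//B3LYP-D3(BJ)/def2-SVP in the gas phase. On the triple-zeta side one finds a -34.8 kcal/mol reaction energy in electronic energy between the separate, relaxed molecules of the two sides at M06-2X/def2-TZVP//B3LYP-D3(BJ)/def2-SVP in the gas phase, and then a -35.0 kcal/mol reaction energy in electronic energy between the separate, relaxed molecules of the two sides at PBE0-D3(BJ)/def2-TZVP//B3LYP-D3(BJ)/def2-SVP in the gas phase.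

It remains to state the barriers as differences against the level of the geometries. To begin, in electronic energy in the gas phase, the change from B3LYP-D3(BJ)/def2-SVP to M06-2X/6-31G(d)//B3LYP-D3(BJ)/def2-SVP raises the barrier, counted from the separated molecules, by 3.1 kcal/mol. Next, in electronic energy in the gas phase, the change from B3LYP-D3(BJ)/def2-SVP to M06-2X/def2-TZVP//B3LYP-D3(BJ)/def2-SVP raises the barrier, counted from the separated molecules, by 8.0 kcal/mol. Finally, in electronic energy in the gas phase, the change from B3LYP-D3(BJ)/def2-SVP to PBE0-D3(BJ)/def2-TZVP//B3LYP-D3(BJ)/def2-SVP raises the barrier, counted from the separated molecules, by 3.7 kcal/mol.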